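The first thing a forecaster would see in `F[C:8]([CH:9]=[CH2:2])=[CH2:3].N#Cc1cccc([CH:7]=[O:4])c1>>N#Cc1cccc([C@H:7]2[CH2:2][CH:9]=[C:8](F)[CH2:3][O:4]2)c1` is a four-carbon chain with two double bonds meeting an aldehyde, with the carbonyl as the two-atom unit. The step drawn here, read from left to right, is a hetero-Diels-Alder reaction of a diene with a heterodienophile. Partner A is `[CH2:2]=[CH:9][C:8](=[CH2:3])F`, which bears C2, C3, C8 and C9, and partner B is `N#Cc1cccc([CH:7]=[O:4])c1`, which bears O4 and C7.

Read the drawing as you would at the start of any planning session. C3 is a methylene end bonded to C8, and C8 carries the fluorine. C2 is the other methylene end, bonded to C9. C7 is the aldehyde carbon, attached to an aryl ring with the cyano group meta to it. Two new bonds have to form: C2-C7 joins one methylene end to the aldehyde carbon, and C3-O4 joins the other methylene end to the aldehyde oxygen. A ring of six atoms closes in the product. On the way, C9-C8 rises to a double bond, while C2-C9, C8-C3 and C7-O4 each drop to a single bond.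

The forecaster reasoned that C7 would attract strongly and that the cyano group would pull still more electron density away from it. The forecaster took C2 for the nucleophilic end of the chain because the fluorine would sit remote from it, but this is probably mistaken, as π donation from the fluorine favours C3. On the forecaster's premise, C2-C7 should be the leading bond at the transition state. On the same probably mistaken view, the fluorine on C8 should make the neighbouring C3 less nucleophilic. The forecaster judged the oxygen end of a carbonyl to be a poor acceptor, so C3-O4 should lag well behind. The forecaster expected the C3-O4 distance to be considerably longer than the C2-C7 distance. For the energy, the forecaster reasoned that an aldehyde with no acid to help would be a weak two-atom unit. The forecaster thought that a fluorinated chain would not be electron-rich either. The cyano group should help somewhat, but the step should still be slow. The forecaster expected a central transition state because both forming bonds should still be far from their final lengths and the carbonyl should already have lost a good part of its double-bond character.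

Now to the calculation. There the reacting atoms form a ring of six atoms at the transition state, on an endo path. The optimised structure has a C2-C7 distance of 2.07 Å at the transition state. The forecast of 2.05 Å for C2-C7 was 0.02 Å too short, which counts as a hit. Turning to the oxygen end, the same structure has a C3-O4 distance of 1.96 Å. The forecast of 2.45 Å for C3-O4 was 0.49 Å too long. The finished ring carries a C2-C7 distance of 1.53 Å at the product end of the path and a C3-O4 distance of 1.41 Å.

For the state of the bonds themselves, charges are IAO charges and bond orders are Wiberg bond orders in the IAO basis, at B3LYP-D3(BJ)/def2-SVP. The bond order of C2-C7 at the transition state, 0.46, and that of C3-O4, 0.41, are about the same. Along the old chain the transition state has a bond order of 1.41 for C9-C8 at the transition state, a bond order of 1.39 for C2-C9 and a bond order of 1.39 for C8-C3. The carbonyl stands at a bond order of 1.40 for C7-O4. Along the path the bonds change in one stage, and along the path C2-C7 and C3-O4 change together. The step runs with a synchronicity of 0.96 at the transition state. C2-C7 has made 46% of its change in bond order at the transition state, and C3-O4 has made 42% of its change in bond order. On average the two forming bonds stand at 44% of their change in bond order. As for the place of the transition state on the path, the blind forecast that the transition state would be central holds: the transition state is central.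

At that same point, partner A has given up 0.22 e of charge at the transition state, and partner B has taken up 0.22 e of charge at the transition state.

Energies come next. Unless something else is named, an energy here is an electronic energy with zero-point energy at M06-2X/def2-TZVP on geometries from B3LYP-D3(BJ)/def2-SVP in the gas phase and a barrier is counted from the separated molecules. Partner A brings the HOMO of partner A at -6.6 eV at B3LYP-D3(BJ)/def2-SVP and the LUMO of partner A at -1.3 eV at B3LYP-D3(BJ)/def2-SVP. Partner B brings the HOMO of partner B at -7.6 eV at B3LYP-D3(BJ)/def2-SVP and the LUMO of partner B at -2.6 eV at B3LYP-D3(BJ)/def2-SVP. The gap from the HOMO of partner A to the LUMO of partner B at B3LYP-D3(BJ)/def2-SVP, 4.1 eV, is smaller than the gap from the HOMO of partner B to the LUMO of partner A at B3LYP-D3(BJ)/def2-SVP, 6.3 eV.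

Start and finish of the step are linked by a reaction energy of -19.5 kcal/mol in electronic energy with zero-point energy between the separate, relaxed molecules of the two sides at M06-2X/def2-TZVP//B3LYP-D3(BJ)/def2-SVP in the gas phase. The price of getting there comes in two parts, the reshaping of each partner and what the partners give back to each other: the 28.9 kcal/mol of electronic energy to distort partner A, the 13.2 kcal/mol of electronic energy to distort partner B and the electronic interaction energy of -19.6 kcal/mol between them add up to the barrier of 22.5 kcal/mol in electronic energy above the separated molecules at B3LYP-D3(BJ)/def2-SVP in the gas phase. The figure for the climb itself is a barrier of 29.3 kcal/mol in electronic energy with zero-point energy above the separated molecules at M06-2X/def2-TZVP//B3LYP-D3(BJ)/def2-SVP in the gas phase. The blind forecast of 26.0 kcal/mol for the barrier in electronic energy with zero-point energy above the separated molecules at M06-2X/def2-TZVP//B3LYP-D3(BJ)/def2-SVP in the gas phase was 3.3 kcal/mol too low.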